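What happens at the reacting atoms of this step, and how high is its barrier?

Let us begin with the groups on the reacting atoms, as drawn: `C/[CH:2]=[N+:4](/C)[O-:8].C1[CH:9]=[CH:3]1>>C[C@H:2]1[N:4](C)[O:8][C@H:3]2C[C@@H:9]12`. As drawn, from left to right, this step is a 1,3-dipolar cycloaddition of a nitrone to an alkene.

The nitrone is the molecule on the left. Its carbon C2 carries a methyl group and one hydrogen, and it is double-bonded to N4. N4 carries a second methyl group and the formal positive charge. It is singly bonded to O8, which carries the formal negative charge and no other group. The molecule on the right is cyclopropene, a three-membered ring. Its two alkene carbons, C9 and C3, each carry one hydrogen, and a methylene group links them. The alkene has no other substituent.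

Now pair the ends. The nitrone offers C2 at one end and O8 at the other, with N4 between them, and the alkene offers C9 and C3. Two bonds form: C2-C9 forms, and O8-C3 forms. C2-N4 drops to a single bond, and C9-C3 drops to a single bond. N4-O8 is drawn as a single bond on both sides of the arrow.

What is new in the product is a five-membered ring of C2, N4, O8, C3 and C9, which shares C9-C3 with the three-membered ring. The formal charges are gone from N4 and O8, and C2 now bears its methyl group, its hydrogen and C9. C2, C3 and C9 are all drawn as stereocentres.

Barriers from the separated molecules, in electronic energy, in the gas phase, on geometries optimised at B3LYP-D3(BJ)/def2-SVP. 10.2 kcal/mol at M06-2X/def2-TZVP, 9.5 kcal/mol at ωB97M-V/def2-TZVP: this step's barrier moves by -0.7 kcal/mol between the two. Over 299 steps of the class, computed alike, that change has a median of -0.7 kcal/mol; its middle eight tenths run from -1.3 kcal/mol to -0.2 kcal/mol: this step lies inside that span. Add the class's median to a barrier at M06-2X/def2-TZVP: in eight of ten or more of these steps the sum lay within 0.6 kcal/mol of the barrier at ωB97M-V/def2-TZVP; on a next step of the class allow for as much. On this step itself 10.2 kcal/mol with the median added gives 9.5 kcal/mol, 0.0 kcal/mol from the 9.5 kcal/mol at ωB97M-V/def2-TZVP: within that allowance; taken as it is, the barrier at M06-2X/def2-TZVP misses that at ωB97M-V/def2-TZVP by 0.7 kcal/mol; this step is one of the 299 steps counted.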